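How high is the barrier of this step, and how much does that number depend on the level of theory?

Begin with the bonds that change, which you can read off the labelled drawing: `c1coc([C@H:4]2[CH:5]=[CH:6][O:8]2)n1>>c1coc(/[CH:4]=[CH:5]\[CH:6]=[O:8])n1`. O8-C4 breaks, and the ring of C4, C5, C6 and O8 opens with it. O8-C6 rises to a double bond, C5-C4 rises to a double bond, and C6-C5 drops to a single bond. No bond joins two atoms that were apart in the reactant, and the five-membered ring on C4 keeps all of its own bonds. Look at the two ends of the open chain: C4 carries that five-membered ring, and C6 now carries O8 as an aldehyde oxygen.

The step drawn here, read from left to right, is a four-electron ring opening of a 2H-oxete.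

That leaves three open questions. How much energy separates the reactant from the saddle point? How much energy separates the two sides of the step? And how far do these two numbers differ from one level to another?

Now for the structures behind the numbers. The saddle point and the minima on both sides were optimised at B3LYP-D3(BJ)/def2-SVP, the geometry's own level. Every other level in this answer is a single point on those structures. Read each number with the level that stands inside it.

What follows is electronic energy at B3LYP-D3(BJ)/def2-SVP in the gas phase wherever nothing else is named, with each barrier counted from the reactant at its lowest located minimum. For the saddle point, the calculation finds a barrier of 23.3 kcal/mol in electronic energy above the reactant at its lowest located minimum at B3LYP-D3(BJ)/def2-SVP in the gas phase. The whole step comes with a reaction energy of -33.6 kcal/mol in electronic energy between the separate, relaxed molecules of the two sides at B3LYP-D3(BJ)/def2-SVP in the gas phase.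

Take the basis set on its own to begin with, and keep the name of the method. At B3LYP-D3(BJ)/6-31G(d), the step has a barrier of 22.5 kcal/mol in electronic energy above the reactant at its lowest located minimum at B3LYP-D3(BJ)/6-31G(d)//B3LYP-D3(BJ)/def2-SVP in the gas phase. Its two sides are then given by a reaction energy of -33.6 kcal/mol in electronic energy between the separate, relaxed molecules of the two sides at B3LYP-D3(BJ)/6-31G(d)//B3LYP-D3(BJ)/def2-SVP in the gas phase. Going from B3LYP-D3(BJ)/def2-SVP to B3LYP-D3(BJ)/6-31G(d)//B3LYP-D3(BJ)/def2-SVP, in electronic energy in the gas phase, moves the barrier, counted from the reactant at its lowest located minimum, by 0.7 kcal/mol, which counts as about the same.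

Now keep that basis set and turn to another method. Here the step has a barrier of 32.1 kcal/mol in electronic energy above the reactant at its lowest located minimum at M06-2X/6-31G(d)//B3LYP-D3(BJ)/def2-SVP in the gas phase. For its two sides there is a reaction energy of -27.6 kcal/mol in electronic energy between the separate, relaxed molecules of the two sides at M06-2X/6-31G(d)//B3LYP-D3(BJ)/def2-SVP in the gas phase. Going from B3LYP-D3(BJ)/def2-SVP to M06-2X/6-31G(d)//B3LYP-D3(BJ)/def2-SVP, in electronic energy in the gas phase, raises the barrier, counted from the reactant at its lowest located minimum, by 8.9 kcal/mol.

One method remains. The saddle point stands at a barrier of 29.9 kcal/mol in electronic energy above the reactant at its lowest located minimum at ωB97X-D/def2-SVP//B3LYP-D3(BJ)/def2-SVP in the gas phase. The two sides come with a reaction energy of -28.5 kcal/mol in electronic energy between the separate, relaxed molecules of the two sides at ωB97X-D/def2-SVP//B3LYP-D3(BJ)/def2-SVP in the gas phase. Going from B3LYP-D3(BJ)/def2-SVP to ωB97X-D/def2-SVP//B3LYP-D3(BJ)/def2-SVP, in electronic energy in the gas phase, raises the barrier, counted from the reactant at its lowest located minimum, by 6.7 kcal/mol.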